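Which bonds change in the step `COc1c2c([c:4]c(c1OC)OC[CH:2]=[CH2:6])C[C@@H]([C@@H]([C@H](c1cc(O)c(OC)c(OC)c-21)OC)C)C>>c1(OC)c(c(O)cc2c1-c1c(C[C@@H]([C@H](C)[C@H]2OC)C)[c:4]2c(c(OC)c1OC)OC[CH:2][CH2:6]2)OC`, and how high is its barrier?

C6-C4 is the new bond, and no bond breaks as drawn. C6-C2 drops to a single bond. As drawn, the step is a six-membered ring closure by an aryl radical on an allyl group.

C4 is the ring carbon that carries the radical in the reactant, and it bears no hydrogen. One neighbour of C4 holds the oxygen of the allyl ether, and the other holds the methylene group of the saturated bridge with its two methyl groups. C6 is the terminal methylene group of the allyl unit. C2 carries one hydrogen and the methylene group bonded to oxygen. In the product, C6 is a methylene group bonded to C4, and C2 is the radical centre.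

Two questions about geometry come from this drawing. How far apart are C6 and C4 at the saddle? How much has the double bond C6-C2 changed there? The calculation places C6-C2 at 1.32 Å at the path's reactant end. Next comes C6-C4 at 2.34 Å at the transition state, beside a C6-C2 length of 1.34 Å at the saddle. The computed structure shows C6-C4 of length 1.52 Å at the end of the path, with C6-C2 of length 1.49 Å at the path's end.

How high is the barrier to this transition state? For the energies, gas-phase free energy (Grimme's treatment of low modes, 1 atm and 298 K) is meant, measured from the starting minimum. Energies and coordinates were computed with OrbMol v2 (a neural network potential). The closure of the ring at C6-C4 has an 8.1 kcal/mol barrier. One starting conformer lies behind the barrier.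

What is the energy balance of the whole step? The computation finds a reaction energy of -33.5 kcal/mol, between the two end minima. The potential was trained to match ωB97M-V in def2-TZVPD.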